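Two bonds change in the step drawn as `C([N:9](Cc1ccccn1)C)[C@H](COc1cc2c(nc(O)cc2)cc1)O.[CH3:8][Cl:2]>>n1ccccc1C[N+:9]([CH3:8])(C[C@@H](O)COc1ccc2c(ccc(O)n2)c1)C.[Cl-:2]`: N9-C8 forms and C8-Cl2 breaks. The change drawn is a halide displacement at carbon by a tertiary amine. In the substrate, N9 is a neutral tertiary nitrogen carrying three carbon groups: a methyl group, a methylene group joined to a pyridine ring, and a methylene group joined to the carbon that bears the hydroxy group. The other nitrogen atoms of the substrate, in the pyridine ring and in the fused two-ring system, keep their bonds as drawn. In the chloromethane, C8 carries three hydrogens and Cl2. The two changing bonds share one atom, C8. In the products, N9 bears four carbon groups, of which two are methyl groups, and a formal positive charge, and Cl2 stands alone as chloride with a formal negative charge. The left side holds two neutral molecules and the right side a cation and an anion, so charge has to move between the partners.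

What angle do N9, C8 and Cl2 make at the transition state? How long are the two bonds there, and how far has each changed? For reference, the computation gives C8-Cl2 at 1.79 Å at the reactant end and an N9-C8 distance of 1.50 Å at the product end of the path. The computed saddle point shows lengths of 1.95 Å for N9-C8 and 2.32 Å for C8-Cl2 at the saddle. Its three reacting atoms make an angle N9-C8-Cl2 of 176° at the transition state. In what follows, Wiberg bond orders and charges were computed with GFN2-xTB. The same structure carries a bond order of 0.41 for N9-C8 at the saddle point and a bond order of 0.51 for C8-Cl2. Which partner gives up electrons to the other? The substrate has given up charge at the transition state, and the chloromethane has taken up charge at the transition state. How high, then, is the step? Throughout, values are gas-phase free energy (1 atm, 298 K, low modes after Grimme), counted from the separated molecules, if nothing else is said. The origin of coordinates and energies is the neural network potential OrbMol v2. For this displacement the calculation yields a barrier that comes to 39.9 kcal/mol. A single starting conformer lies behind the barrier. The potential imitates ωB97M-V with def2-TZVPD.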